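In `c1ccc([C:3]#[N+:4][CH2-:5])cc1.C[C:1]#[C:2]c1ccoc1>>C[C:1]1=[C:2](c2ccoc2)[C:3](c2ccccc2)=[N:4][CH2:5]1` the bonds that have to be made are C3-C2 and C5-C1, and as drawn none has to be broken outright.

The step drawn here, read from left to right, is a 1,3-dipolar cycloaddition of a nitrile ylide to an alkyne.

What is the first molecule on the left? It is the nitrile ylide, a chain of three heavy atoms: C3, N4 and C5. C3 carries a phenyl ring, N4 carries the formal positive charge, and C5 is a methylene end with the formal negative charge.

What is the second molecule on the left? It is an alkyne with two different ends. C1 bears a methyl group. C2 bears a furan ring, joined through a ring carbon that has no bond to the ring oxygen.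

Which ends of the two molecules meet? The ylide end with the phenyl ring meets the alkyne end with the furan ring, and the methylene end meets the alkyne end with the methyl group.

What stands on the right? It is one neutral molecule, built on a five-membered ring of four carbons and one nitrogen. The ring atoms run C1, C2, C3, N4, C5.

What becomes of the multiple bonds? C2-C1, a triple bond in the alkyne, is a double bond in the ring. The carbon-nitrogen triple bond of the ylide is a carbon-nitrogen double bond in the ring, and the formal charges are gone. C5 is the one ring atom with hydrogens, a methylene between N4 and C1. C2 has three neighbours: C1, C3 and the furan ring.

One set of geometries, optimised at B3LYP-D3(BJ)/def2-SVP, serves both levels; electronic energies in the gas phase are used throughout; reaction energies are differences between the separate, relaxed molecules of the two sides.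

For this step the calculation gives a reaction energy of -88.2 kcal/mol at M06-2X/def2-TZVP and of -94.1 kcal/mol at ωB97M-V/def2-TZVP: the reaction energy shifts by -5.9 kcal/mol.

In this class, with 296 steps counted, the median shift is -4.8 kcal/mol, with eight of ten between -5.7 kcal/mol and -4.2 kcal/mol; this step, one of those counted, lies under that span.

With a further step of this class in hand, take 4.8 kcal/mol off the value at M06-2X/def2-TZVP, and the result estimates that step's reaction energy at ωB97M-V/def2-TZVP, usually to within 0.9 kcal/mol, that span's farthest reach from its median; the margin is on the shift between the two levels alone, not on how accurate either level is.

For this step the rule yields -88.2 kcal/mol less 4.8 kcal/mol, that is -93.0 kcal/mol; at ωB97M-V/def2-TZVP the calculation gives -94.1 kcal/mol, 1.1 kcal/mol away, outside the margin.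

How often such an estimate holds was counted on some computed cases of the class; for further cases it may hold less often.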